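How much does the barrier of this step depend on the level of theory I pick?

Good question, and we begin with the drawing, ahead of any number: `[CH:9]#[N+:2][S-:3].Fc1cc(F)cc([C:7]#[N:4])c1>>Fc1cc(F)cc(-[c:7]2[s:3][n:2][cH:9][n:4]2)c1`. In the first molecule, C9 carries one hydrogen and is triply bonded to N2, which bears the formal plus charge. Next to N2 stands S3, with the formal minus charge. In the second molecule, C7 is the carbon of the cyano group and is bonded to a benzene ring with two fluorine atoms, while N4, the cyano nitrogen, carries no further group.

The step drawn here, read from left to right, is a 1,3-dipolar cycloaddition of a nitrile sulfide to a cyano group.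

Two bonds form, C9-N4 and S3-C7. The two molecules are joined at both ends, so the product has a five-membered ring of C7, S3, N2, C9 and N4, with the benzene ring on C7 and the hydrogen still on C9.

The saddle point and the minima on both sides were optimised at B3LYP-D3(BJ)/def2-SVP, and every other level you will meet here is a single-point energy on those structures. Two questions are open. How high is the barrier at each level, and how large is the shift from the geometry's own level? A third goes with them: what does each level give for the reaction energy?

Energies are given in electronic energy at B3LYP-D3(BJ)/def2-SVP in the gas phase and a barrier is counted from the separated molecules, unless something else is named. The starting value is a barrier that comes to 4.4 kcal/mol above the separated molecules, in electronic energy at B3LYP-D3(BJ)/def2-SVP in the gas phase. The whole step comes with a reaction energy that comes to -57.5 kcal/mol between the separate, relaxed molecules of the two sides, in electronic energy at B3LYP-D3(BJ)/def2-SVP in the gas phase.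

Now the basis set alone changes, to B3LYP-D3(BJ)/6-31G(d). The calculation here gives a barrier that comes to 4.7 kcal/mol above the separated molecules, in electronic energy at B3LYP-D3(BJ)/6-31G(d)//B3LYP-D3(BJ)/def2-SVP in the gas phase. For the whole step there is a reaction energy that comes to -57.4 kcal/mol between the separate, relaxed molecules of the two sides, in electronic energy at B3LYP-D3(BJ)/6-31G(d)//B3LYP-D3(BJ)/def2-SVP in the gas phase. From B3LYP-D3(BJ)/def2-SVP to B3LYP-D3(BJ)/6-31G(d)//B3LYP-D3(BJ)/def2-SVP the barrier, counted from the separated molecules, moves by 0.3 kcal/mol: the two values count as about the same; both barriers are in electronic energy in the gas phase.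

The next pair of levels is ωB97X-D/def2-SVP and ωB97X-D/6-311+G(d,p). The first of them places the step at a barrier that comes to 7.9 kcal/mol above the separated molecules, in electronic energy at ωB97X-D/def2-SVP//B3LYP-D3(BJ)/def2-SVP in the gas phase. Its energy for the whole step is a reaction energy that comes to -62.2 kcal/mol between the separate, relaxed molecules of the two sides, in electronic energy at ωB97X-D/def2-SVP//B3LYP-D3(BJ)/def2-SVP in the gas phase. From B3LYP-D3(BJ)/def2-SVP to ωB97X-D/def2-SVP//B3LYP-D3(BJ)/def2-SVP the barrier, counted from the separated molecules, rises by 3.5 kcal/mol; both barriers are in electronic energy in the gas phase. The second of the pair yields a barrier that comes to 9.7 kcal/mol above the separated molecules, in electronic energy at ωB97X-D/6-311+G(d,p)//B3LYP-D3(BJ)/def2-SVP in the gas phase. Beside it stands a reaction energy that comes to -57.7 kcal/mol between the separate, relaxed molecules of the two sides, in electronic energy at ωB97X-D/6-311+G(d,p)//B3LYP-D3(BJ)/def2-SVP in the gas phase. From B3LYP-D3(BJ)/def2-SVP to ωB97X-D/6-311+G(d,p)//B3LYP-D3(BJ)/def2-SVP the barrier, counted from the separated molecules, rises by 5.3 kcal/mol; both barriers are in electronic energy in the gas phase.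

Two levels remain, M06-2X/def2-TZVP and PBE0-D3(BJ)/def2-TZVP. The former has a barrier that comes to 9.6 kcal/mol above the separated molecules, in electronic energy at M06-2X/def2-TZVP//B3LYP-D3(BJ)/def2-SVP in the gas phase. For the whole step it has a reaction energy that comes to -57.1 kcal/mol between the separate, relaxed molecules of the two sides, in electronic energy at M06-2X/def2-TZVP//B3LYP-D3(BJ)/def2-SVP in the gas phase. From B3LYP-D3(BJ)/def2-SVP to M06-2X/def2-TZVP//B3LYP-D3(BJ)/def2-SVP the barrier, counted from the separated molecules, rises by 5.2 kcal/mol; both barriers are in electronic energy in the gas phase. The latter brings a barrier that comes to 5.4 kcal/mol above the separated molecules, in electronic energy at PBE0-D3(BJ)/def2-TZVP//B3LYP-D3(BJ)/def2-SVP in the gas phase. Its value for the whole step is a reaction energy that comes to -67.2 kcal/mol between the separate, relaxed molecules of the two sides, in electronic energy at PBE0-D3(BJ)/def2-TZVP//B3LYP-D3(BJ)/def2-SVP in the gas phase.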